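`C[N+:2](=[CH2:9])[CH2-:5].C[C:6](C)=[CH:7]OC(F)(F)F`

Draw the two alkenes next to each other and the change is plain. Both carry two methyl groups on C6 and one hydrogen on C7. The remaining group on C7 is trifluoromethoxy in `CC(C)=COC(F)(F)F` and cyclopropyl in `CC(C)=CC1CC1`. The partner in both cases is the same ylide, `[CH2:9]=[N+:2]([CH2-:5])C`, with a methyl group on N2. The trifluoromethoxy case, as drawn, is `C[N+:2](=[CH2:9])[CH2-:5].C[C:6](C)=[CH:7]OC(F)(F)F>>C[N:2]1[CH2:9][C:6](C)(C)[C@@H:7](OC(F)(F)F)[CH2:5]1`. Two bonds form, C9-C6 and C5-C7, and C6-C7 and N2-C9 drop to single bonds. The varied group stands directly on an atom that gains a bond.

From the structures the forecaster expected the barrier to depend on the level of the alkene's empty orbital. The forecaster reasoned that the cyclopropyl group should act as a mild donor into the double bond. It reasoned that this should raise the empty orbital and make C7 less inviting to C5. The forecaster thought that the three fluorines would leave the oxygen lone pairs with little to give. It argued that a strong pull at C7 would lower the empty orbital. The forecaster concluded that the trifluoromethoxy member should have the lower barrier, and it guessed how wide the gap would be.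

Energies are given in electronic energy at ωB97M-V/def2-TZVP//B3LYP-D3(BJ)/def2-SVP in the gas phase and a barrier is counted from the separated molecules, unless something else is named. The blind forecast that the trifluoromethoxy member would have the lower barrier holds: the barrier in electronic energy above the separated molecules at ωB97M-V/def2-TZVP//B3LYP-D3(BJ)/def2-SVP in the gas phase for the cyclopropyl member, 3.4 kcal/mol, is higher than that for the trifluoromethoxy member, 1.7 kcal/mol. On the size of the effect, the blind forecast of 2.5 kcal/mol for the gap by which the trifluoromethoxy member would lie below the other, both barriers taken in electronic energy above the separated molecules at ωB97M-V/def2-TZVP//B3LYP-D3(BJ)/def2-SVP in the gas phase, came out 0.8 kcal/mol too large, which counts as a hit. In the calculation, the barrier in electronic energy above the separated molecules at ωB97M-V/def2-TZVP//B3LYP-D3(BJ)/def2-SVP in the gas phase of the cyclopropyl member lies 1.7 kcal/mol above that of the trifluoromethoxy member.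

Now to the transition states, each with a ring of five reacting atoms and an exo arrangement. The varied group sits on C7. The bond to ask about next is C5-C7. In the optimised structures, C5-C7 at the transition state of the trifluoromethoxy member, 2.49 Å, is longer than C9-C6, 2.44 Å, and C5-C7 at the transition state of the cyclopropyl member, 2.51 Å, is longer than C9-C6, 2.44 Å. By bond order is meant the Wiberg bond order in the IAO basis, by charge the IAO charge, at B3LYP-D3(BJ)/def2-SVP. At the transition state of the trifluoromethoxy member, C9-C6 and C5-C7 are about equally far along, and C9-C6 and C5-C7 are about equally far along at the transition state of the cyclopropyl member. The transition state is early in both members. The two members are about the same in the C9-C6 distance, the C5-C7 distance, the charge on C9, the charge on C5 and the charge on C6, all at the transition state. The atom that carries the group is C7, and there the charge on C7 at the transition state of the cyclopropyl member, -0.17 e, is more negative than that at the transition state of the trifluoromethoxy member, -0.03 e.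

The step ends in the five-membered rings `CN1C[C@H](OC(F)(F)F)C(C)(C)C1` and `CN1C[C@H](C2CC2)C(C)(C)C1`. For the whole step, the reaction energy in electronic energy between the separate, relaxed molecules of the two sides at ωB97M-V/def2-TZVP//B3LYP-D3(BJ)/def2-SVP in the gas phase for the cyclopropyl member, -71.5 kcal/mol, is higher than that for the trifluoromethoxy member, -73.6 kcal/mol. Alongside these stands a second pair of barriers: the barrier in electronic energy above the separated molecules at B3LYP-D3(BJ)/def2-SVP in the gas phase for the cyclopropyl member, 0.2 kcal/mol, is higher than that for the trifluoromethoxy member, -1.6 kcal/mol.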